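Start with what sits on the reacting atoms in `O=[S:7]1(=O)[CH2:9][CH:5]=[C:2](C2CCCC2)[CH2:3]1`. You have a five-membered ring holding one sulfur atom, and that sulfur carries two oxygens. Two carbons flank S7: C9 and C3, each a methylene. C5 and C2 share the ring's double bond, with C5 next to C9 and C2 next to C3. The cyclopentyl group sits on C2.

What must change? C9-S7 breaks and C3-S7 breaks. Sulfur dioxide leaves. C9-C5 rises to a double bond, C2-C3 rises to a double bond, and C5-C2 drops to a single bond. What stays behind is the diene `C=CC(=C)C1CCCC1`.

What would you forecast from the drawing alone? The forecaster reasoned that both carbon-sulfur bonds would go in one concerted fragmentation, with a single transition state and no intermediate. The forecaster judged that two carbon-sulfur bonds traded for one extra pi bond would leave the products above the reactant in electronic energy. It reasoned that the transition state should sit closer to the product than to the reactant, and that the barrier should pay for this trade.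

And the two bonds to sulfur? The forecaster argued that the cyclopentyl group would break the pseudo-symmetry of the ring. It reasoned that lengthening C9-S7 would build allylic character over C9, C5 and C2, with the radical-like end on C2, where the substituent should help. Lengthening C3-S7 would instead put that character on C3, with little gain from the substituent. So the forecaster expected C9-S7 to change before C3-S7.

Now walk the path from the reactant end, and fix two conventions on the way. What follows is electronic energy at B3LYP-D3(BJ)/def2-SVP in the gas phase wherever nothing else is named, with each barrier counted from the minimum at the reactant end of the path. The charges are IAO charges and the bond orders are of Wiberg's kind, in the IAO basis.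

Make your first stop on the way up, and look at the two bonds to sulfur. 24% into the stretch of the path in which the bonds change, the electronic energy at B3LYP-D3(BJ)/def2-SVP in the gas phase stands at 13.0 kcal/mol above the minimum at the reactant end of the path; C9-S7 is 2.16 Å long (bond order 0.53), C3-S7 is 1.95 Å long (0.65).

Where does the transition state lie? The transition state comes at 49% of the stretch of the path in which the bonds change. The blind forecast that the transition state would be late does not hold: judged by how far the bond changes have come, the transition state is central.

How high is that saddle point? The calculation gives a 19.2 kcal/mol barrier in electronic energy above the minimum at the reactant end of the path at B3LYP-D3(BJ)/def2-SVP in the gas phase. Right beside it stands a 34.6 kcal/mol barrier in electronic energy above the minimum at the reactant end of the path at ωB97M-V/def2-TZVP//B3LYP-D3(BJ)/def2-SVP in the gas phase. For the height of the climb, the blind forecast of 34.0 kcal/mol for the barrier in electronic energy above the minimum at the reactant end of the path at B3LYP-D3(BJ)/def2-SVP in the gas phase came out 14.8 kcal/mol too high.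

Do the two bonds to sulfur change together, or one after the other? At the transition state, C9-S7 is further along than C3-S7. Now follow each bond to its midpoint. C9-S7 is half changed at 39% of the stretch of the path in which the bonds change. C3-S7 is half changed at 53% of that stretch. The sequence of the two bonds: the blind forecast that C9-S7 would change before C3-S7 along the path has the numbers leaning its way: they put C9-S7 ahead, though not by enough on every measure for a firm call.

Go on past the summit toward the product end, and look at the same two bonds once more. 73% into the stretch of the path in which the bonds change, the electronic energy at B3LYP-D3(BJ)/def2-SVP in the gas phase stands at 14.7 kcal/mol above the minimum at the reactant end of the path; C9-S7 is 2.72 Å long (bond order 0.10), C3-S7 is 2.44 Å long (0.20).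

And the overall course of the path? The blind forecast that the path would run in one stage holds: the path runs in one stage.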